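On seeing the two structures, the forecaster thought that they would be one and the same compound. I write the step down: `CC(=O)[C:9]([CH2:6][CH2:1][CH:2]=[CH2:5])=[CH2:7]>>CC(=O)[C:9](=[CH2:6])[CH2:7][CH2:5][CH:2]=[CH2:1]`. The step drawn here, read from left to right, is a Cope rearrangement.

I read the labels now. The chain runs C7, C9, C6, C1, C2, C5. On the left of the arrow, C7 is doubly bonded to C9 and C5 is doubly bonded to C2. C6 and C1 share the single bond in the middle of the chain. The acetyl group stands on C9, on both sides of the arrow. What must change? C1-C6 breaks. C5-C7 forms. C2-C1 rises to a double bond. C6-C9 rises to a double bond. C5-C2 drops to a single bond. C9-C7 drops to a single bond. With the labels stripped, the two sides are the same structure. I follow the chair path, with six reacting atoms in a ring.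

Now I follow the forecaster's line. The forecaster reasoned that the shift would be degenerate. It reasoned that the transition state should sit midway between the two ends. The forecaster expected the breaking bond and the forming bond to be of nearly equal length.

Then the acetyl group. The forecaster thought that it would stabilize partial-radical character at C9. The forecaster concluded that a conjugating group there should pull the transition state toward a tighter geometry. Both partial bonds should then be shorter than in the parent diene. The barrier should sit below that of the unsubstituted diene.

Now the calculation, one item at a time. I take the new bond, C5-C7. I anchor it with C5-C7 measuring 1.55 Å at the product end of the path. The optimised saddle point has C5-C7 measuring 1.79 Å at the transition state. The forecast of 1.92 Å for C5-C7 is 0.13 Å longer than the calculated value and counts as a hit.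

Next comes the bond that breaks, C1-C6. I anchor it with C1-C6 measuring 1.55 Å at the reactant end of the path. The computed saddle point has C1-C6 measuring 1.81 Å at the transition state. The forecast of 1.92 Å for C1-C6 is 0.11 Å longer than the calculated value and counts as a hit.

Lengths alone leave me short of an answer on the look of the transition state. I need bond orders, and I fix their meaning here: charges are IAO charges and bond orders are Wiberg bond orders in the IAO basis, at B3LYP-D3(BJ)/def2-SVP. For the two main bonds I read a C5-C7 bond order of 0.68 at the transition state and a C1-C6 bond order of 0.65. Around C2 I read a C2-C1 bond order of 1.33 and a C5-C2 bond order of 1.30. Around C9 I read a C6-C9 bond order of 1.27 and a C9-C7 bond order of 1.25.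

How far has each main bond come? C5-C7 has made 69% of its change in bond order. C1-C6 has made 34% of its change in bond order. The two forming and breaking bonds have made 52% of their change in bond order on average. The blind forecast that the transition state would be central holds: this is a central transition state.

I commit to the sequence next. At the transition state, C5-C7 is further along than C1-C6. Along the path C5-C7 changes before C1-C6. The path has a single stage.

What does the motion over the saddle look like? The calculation has a single imaginary frequency of 397i cm-1. Of the stretching of the two forming and breaking bonds in the imaginary mode, C5-C7 makes up 46%. Of the stretching of the two forming and breaking bonds in the imaginary mode, C1-C6 makes up 54%.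

That leaves the energies. Energies are given in electronic energy at ωB97M-V/def2-TZVP//B3LYP-D3(BJ)/def2-SVP in the gas phase, unless something else is named, and a barrier is counted from the minimum at the reactant end of the path. Between the two ends I note a 2.9 kcal/mol reaction energy in electronic energy between the minima at the two ends of the path at ωB97M-V/def2-TZVP//B3LYP-D3(BJ)/def2-SVP in the gas phase.

How high is the climb? The computed answer is a 33.4 kcal/mol barrier in electronic energy above the minimum at the reactant end of the path at ωB97M-V/def2-TZVP//B3LYP-D3(BJ)/def2-SVP in the gas phase. The blind forecast of 30.5 kcal/mol for the barrier in electronic energy above the minimum at the reactant end of the path at ωB97M-V/def2-TZVP//B3LYP-D3(BJ)/def2-SVP in the gas phase lies 2.9 kcal/mol under the calculated value.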